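`C[C:9](=[CH2:7])[CH-:1][N+:6](C1CCCC1)=[CH2:3]`

A cyclopentyl group sits on N6 and a methyl group on C9 in the step drawn as `C[C:9](=[CH2:7])[CH-:1][N+:6](C1CCCC1)=[CH2:3]>>C[C:9]1=[CH:1][N:6](C2CCCC2)[CH2:3][CH2:7]1`. As drawn, from left to right, this step is a 1,5-electrocyclisation of a C-vinyl azomethine ylide. On the left stands one open-chain molecule, `[CH2:7]=[C:9](C)[CH-:1][N+:6](=[CH2:3])C1CCCC1`, with a formal positive charge on N6 and a formal negative charge on C1, which carries one hydrogen. C3 and C7 are both methylene ends: C3 is double-bonded to N6, and C7 is double-bonded to C9. On the right stands one neutral molecule, `C[C:9]1=[CH:1][N:6](C2CCCC2)[CH2:3][CH2:7]1`, a five-membered ring with one nitrogen in it and one carbon-carbon double bond. The one new bond is C3-C7, which forms between the two methylene ends and closes the ring. N6-C3 drops to a single bond. C9-C7 drops to a single bond as well. C1-C9, drawn single on the left, rises to a double bond. C9 with its methyl group is one end of that double bond, and C1 with its one hydrogen is the other. C3 and C7 are ring methylene groups on the right. Both formal charges are gone on that side, and N6 carries its cyclopentyl group as a neutral nitrogen. Both reaction energies are differences between the reactant and the product, each at its lowest located minimum, product side less reactant side; in this class one molecule becomes another; a single level serves throughout, B3LYP-D3(BJ)/def2-SVP in the gas phase, for geometries and harmonic frequencies too; free energies are for ideal gases at 298.15 K, each species at 1 atm. For this step the calculation gives a reaction energy of -38.5 kcal/mol in electronic energy and of -36.0 kcal/mol in free energy: its correction is +2.5 kcal/mol. By itself the entropy term is +1.3 kcal/mol: no molecule is gained or lost, so little free motion is traded for vibration or back; the remaining +1.2 kcal/mol of the correction comes from zero-point energy and thermal enthalpy. Across all classes, over 14,077 computed steps in which one molecule becomes another (none larger than 26 non-hydrogen atoms), the correction has a median of 0.0 kcal/mol, and four in five lie between -1.7 kcal/mol and +2.8 kcal/mol; where no class is known, nothing is added to the electronic reaction energy; keep a margin of 2.8 kcal/mol. For the 124 steps counted in this class alone the correction has a median of +2.7 kcal/mol and spans +2.1 kcal/mol to +3.2 kcal/mol in four cases of five; this step's own correction lies inside that range. The finer rule puts the reaction energy in free energy of a further step of the class at its electronic reaction energy plus 2.7 kcal/mol, margin 0.6 kcal/mol, as far as that range reaches from the median; the two margins come from how far the corrections scatter; the error of the level itself is in neither. This step by the coarser rule: -38.5 kcal/mol unchanged, against -36.0 kcal/mol from the calculation, a gap of 2.5 kcal/mol, inside that rule's margin of 2.8 kcal/mol. The class's rule, worked likewise: -38.5 kcal/mol plus 2.7 kcal/mol gives -35.8 kcal/mol, 0.2 kcal/mol from the computed -36.0 kcal/mol, inside the class's margin of 0.6 kcal/mol; here the class's rule comes nearer.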